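Reading the drawing: `[N:8](C)(CC#C[C@@H](C)N(C)C(C(F)(F)F)=O)C.[CH2:1](c1ccc(F)cc1)[Br:2]>>C[N+:8](C)(CC#C[C@@H](C)N(C)C(C(F)(F)F)=O)[CH2:1]c1ccc(cc1)F.[Br-:2]`. N8 is a tertiary amine nitrogen with two methyl groups and a methylene that ties it to the alkyne. The other end of that alkyne holds the stereocentre, which bears a methyl group and the trifluoroacetamide nitrogen. C1 is a methylene carrying Br2 and the para-fluorophenyl ring. N8-C1 forms and C1-Br2 breaks. In the products N8 bears a formal positive charge and Br2 is bromide.

As drawn, the step is a displacement of halide from an alkyl halide by a tertiary amine.

Before any numbers, here is what can be reasoned from the structures alone. The forecaster reasoned that turning two neutral partners into an ion pair would be costly. It reasoned that the benzylic carbon should help, while the alkyne should make N8 a slightly weaker nucleophile. The forecaster expected a small free energy correction. For the geometry, the forecaster reasoned that the carbon-bromine bond would need strong stretching for bromide to carry the negative charge. It expected the forming nitrogen-carbon bond to be long compared with its final length, and it thought benzylic transition states would be looser than methyl ones.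

Now the saddle point. The optimised transition state has 2.00 Å for N8-C1 and 2.59 Å for C1-Br2 at the transition state. Reference lengths for the two bonds are C1-Br2 at 1.96 Å at the start of the path and N8-C1 at 1.53 Å at the end of the path. For the forming bond, the blind guess of 2.10 Å for N8-C1 in the transition state proved 0.10 Å too long. The guess of 2.50 Å for C1-Br2 was 0.09 Å too short.

GFN2-xTB gave both the charges and the Wiberg bond orders. On that scale the transition state carries N8-C1 with a bond order of 0.34 at the transition state beside C1-Br2 with a bond order of 0.44. Which partner gives electrons? The substrate has given up charge at the saddle point, and the fluorobenzyl bromide has taken up charge at the saddle point.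

Last question: how high is it? Values are gas-phase free energy (low modes treated after Grimme, 1 atm and 298 K), measured from the partners' complex, unless noted. Both geometries and energies come from OrbMol v2 (a neural network potential). The calculation arrives at a barrier of 25.0 kcal/mol. The blind guess of 20.0 kcal/mol for the barrier ended up 5.0 kcal/mol too low. The path was followed from a single initial conformer. The potential was built to copy ωB97M-V with def2-TZVPD.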